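`FC(F)(F)[C:2]#[N+:8][O-:4].C1CC1[C:1]#[CH:7]>>FC(F)(F)[c:2]1[n:8][o:4][cH:7][c:1]1C1CC1`

`Fc1ccc([C:2]#[N+:8][O-:4])cc1.C1CC1[C:1]#[CH:7]>>Fc1ccc(-[c:2]2[n:8][o:4][cH:7][c:1]2C2CC2)cc1`

As drawn, from left to right, either reaction is a 1,3-dipolar cycloaddition of a nitrile oxide to an alkyne.

The single change between the two structures stands on C2 of the nitrile oxide: the trifluoromethyl member carries a trifluoromethyl group there, and the 4-fluorophenyl member carries a 4-fluorophenyl group, a ring of six carbon atoms with fluorine on the carbon opposite the link to C2. In each member, the nitrile oxide has the atoms C2, N8 and O4 in a row, with a triple bond C2-N8, a formal positive charge on N8 and a formal negative charge on O4. The alkyne is the same molecule in both members: a triple bond C1-C7, with a hydrogen on C7 and a cyclopropyl ring of three carbon atoms on C1. In both reactions two bonds form, C2-C1 and O4-C7, and no bond breaks as drawn. The new bond C2-C1 joins the carbon of the nitrile oxide to the alkyne carbon bearing the cyclopropyl ring, and the new bond O4-C7 joins the oxygen to the alkyne carbon bearing hydrogen. The varied group sits directly on C2, one end of the new bond C2-C1. Each product is an isoxazole, a five-membered ring of C2, N8, O4, C7 and C1. C2-N8 and C1-C7, drawn as triple bonds in the reactants, stand as double bonds of that ring in the products.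

Gaps of 1.0 kcal/mol or less are left uncalled; each structure is the one optimised in the gas phase, with the solvent model added by a single-point calculation; either member's barrier starts from the separated molecules; electronic energy and the level B3LYP-D3(BJ)/def2-SVP apply to every barrier here.

The trifluoromethyl member's barrier stands at 9.0 kcal/mol and the 4-fluorophenyl member's at 11.8 kcal/mol in the gas phase: the trifluoromethyl member has the lower barrier, by 2.8 kcal/mol.

The trifluoromethyl member comes to a barrier of 11.1 kcal/mol in a conductor-like polarizable continuum model of acetonitrile, the 4-fluorophenyl member to one of 13.8 kcal/mol: the trifluoromethyl member has the lower barrier, by 2.7 kcal/mol.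

Going from the gas phase to the conductor-like model of acetonitrile, the barrier of the trifluoromethyl member moves by +2.1 kcal/mol, that of the 4-fluorophenyl member by +2.0 kcal/mol; taken as the 4-fluorophenyl member's barrier less the trifluoromethyl member's, the gap is +2.8 kcal/mol in the gas phase and +2.7 kcal/mol in the conductor-like model of acetonitrile, a move of 0.1 kcal/mol.

Across 342 counted pairs of 234 reactions in this class, by size, the median move is 2.0 kcal/mol for a barrier and 0.3 kcal/mol for a gap, and eight gaps of ten move by 0.9 kcal/mol or less; where the gap is called in the gas phase, in 180 pairs, the order holds in the conductor-like model of acetonitrile in 152, turns in none and is too close to call in 28; this pair is one of those counted.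

Should a further pair of this class come up, the gap in the conductor-like model of acetonitrile is usually found within 0.9 kcal/mol of the gap in the gas phase; against a gap's 0.3 kcal/mol, a barrier's own median move is 2.0 kcal/mol: twice as much or more; these numbers leave aside how near the continuum model comes to the truth.

With 0.1 kcal/mol, the move of this pair's gap lies within the allowance of 0.9 kcal/mol; the order of the two holds, with the trifluoromethyl member the lower in the gas phase as in the conductor-like model of acetonitrile.

How often such an estimate holds was counted on some computed cases of the class; for further cases it may hold less often.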